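Which bonds change in this reaction, and what does the path look like from one end to the other?

Let us start with the drawing: `COC(=O)[N-:8][N+:3](C)=[CH2:2].COC[CH:7]=[CH2:6]>>COC[C@@H:7]1[CH2:2][N:3](C)[N:8](C(=O)OC)[CH2:6]1`. On the left, N8 bears a negative formal charge and carries the ester group. Its neighbour N3 bears a positive formal charge, carries a methyl group and is double-bonded to C2, a methylene end. Read along the chain N8, N3, C2: the two nitrogens sit side by side, and C2 and N8 are the two ends of the chain. In the alkene, C7 carries the methoxymethyl group and C6 is the methylene end.

As drawn, from left to right, this step is a 1,3-dipolar cycloaddition of an azomethine imine to an alkene.

Now compare the two sides. The drawn product holds a five-membered ring. Its members are C7, C2, N3, N8 and C6. Each end of the chain takes one alkene carbon: C2-C7 forms and N8-C6 forms. The methoxymethyl group stands on C7, so the new bond from C2 reaches the carbon with the substituent, and the new bond from N8 reaches the methylene end. C2-N3 drops to a single bond, and C7-C6 drops to a single bond. The ester group stays on N8, and the methyl group stays on N3.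

Energies and distances are what the drawing leaves open, and for those we turn to the calculation. Two conventions come with the numbers. Unless the sentence names something else, read every energy as electronic energy at B3LYP-D3(BJ)/def2-SVP in the gas phase and every barrier as measured from the complex of the two partners. The bond orders are of Wiberg's kind, in the IAO basis and the charges are IAO charges.

Take the pairs C2 with C7 and N8 with C6 as the calculation follows them: once 4% of the stretch of the path in which the bonds change lies behind, the electronic energy at B3LYP-D3(BJ)/def2-SVP in the gas phase has come to 2.3 kcal/mol above the complex of the two partners; C2-C7 measures 2.80 Å (bond order 0.07), N8-C6 measures 2.56 Å (0.08).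

Where does the transition state lie on this stretch? 43% of the stretch of the path in which the bonds change lies before the transition state.

How high is it? The calculation gives a barrier of 7.3 kcal/mol at B3LYP-D3(BJ)/def2-SVP in the gas phase, in electronic energy, above the complex of the two partners, beside a barrier of 10.9 kcal/mol at ωB97M-V/def2-TZVP//B3LYP-D3(BJ)/def2-SVP in the gas phase, in electronic energy, above the complex of the two partners.

How far have the forming bonds come at that point? At the transition state the two forming bonds stand, on average, at 31% of their change in bond order; under 40% counts as early and over 60% as late, so it is early; the per cent of the stretch measures something else, the place on the way.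

With the methoxymethyl group as the reference on the alkene, the transition state has the endo shape. Along the path the bonds change in one stage.

Return now to C2-C7 and N8-C6: once 98% of the stretch of the path in which the bonds change lies behind, the electronic energy at B3LYP-D3(BJ)/def2-SVP in the gas phase has come to 28.7 kcal/mol below the complex of the two partners; C2-C7 measures 1.59 Å (bond order 0.94), N8-C6 measures 1.64 Å (0.88).

From the point at 98% of that stretch the energy has 12.7 kcal/mol yet to fall to the minimum at the product end of the path. For the whole step, the calculation finds a reaction energy of -41.4 kcal/mol at B3LYP-D3(BJ)/def2-SVP in the gas phase, in electronic energy, between the minima at the two ends of the path.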